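`FC(F)(F)[C:5]#[N+:7][O-:4].O=[N+]([O-])/[CH:1]=[CH:8]/C1CC1`

C5-C8 forms and O4-C1 forms in the same step of `FC(F)(F)[C:5]#[N+:7][O-:4].O=[N+]([O-])/[CH:1]=[CH:8]/C1CC1>>O=[N+]([O-])[C@H:1]1[O:4][N:7]=[C:5](C(F)(F)F)[C@@H:8]1C1CC1`, while C5-N7 drops to a double bond and C8-C1 drops to a single bond; no bond breaks. One reactant, `FC(F)(F)[C:5]#[N+:7][O-:4]`, is trifluoroacetonitrile oxide. Its chain runs from the carbon of the trifluoromethyl group to C5, then to N7, then to O4. C5 is joined to N7 by a triple bond and bears the trifluoromethyl group and no hydrogen. N7 carries a formal positive charge. O4, joined to N7 by a single bond, carries a formal negative charge. The other reactant, `O=[N+]([O-])/[CH:1]=[CH:8]/C1CC1`, is an alkene with its double bond between C1 and C8, and each of these two carbons bears one hydrogen. C1 bears a nitro group, whose nitrogen carries a formal positive charge and one of whose oxygens carries a formal negative charge. C8 bears a cyclopropyl group. The cyclopropyl group is a ring of three carbons, attached through one of them. The nitro and cyclopropyl groups are drawn trans across the double bond. At the transition state the reacting atoms form a ring of five atoms. The product, `O=[N+]([O-])[C@H:1]1[O:4][N:7]=[C:5](C(F)(F)F)[C@@H:8]1C1CC1`, is an isoxazoline, a five-membered ring. Going round this ring, the atoms are C1, O4, N7, C5 and C8, and C8 closes back onto C1. The ring atoms carry no formal charge. The nitro group ends up on C1, the ring carbon next to O4. The trifluoromethyl group ends up on C5, the ring carbon next to N7. The cyclopropyl group ends up on C8, between C5 and C1. C1 and C8 each keep their hydrogen and are drawn as stereocentres. A card of this reaction's class is counted over 37 reactions that we have computed ourselves, each with a path that joins its two ends; each is, as drawn, a 1,3-dipolar cycloaddition of a nitrile oxide to an alkene; all of them pair a nitrile oxide with an (E)-1,2-disubstituted alkene, and have 13 to 16 non-hydrogen atoms in all. At ωB97M-V/def2-TZVP//B3LYP-D3(BJ)/def2-SVP in the gas phase, all energies are electronic; a barrier counts from the separated molecules. Eight of ten barriers of the card lie between 8.7 kcal/mol and 14.1 kcal/mol; the median is 11.5 kcal/mol. How far such an estimate carries, the members show: left out in turn and given the median of the others, they are missed by 1.8 kcal/mol on the mean; for 65% of them the estimate lies within two kcal/mol. For this reaction the estimate, the median of the other members, is 11.5 kcal/mol. Its calculated barrier is 13.0 kcal/mol. Among the card's barriers this one lies inside the span that holds eight of ten. The estimate missed by 1.5 kcal/mol, too low; that is about as large as the card's mean error of 1.8 kcal/mol. At the saddle point, C5-C8 measures 2.10 Å to 2.23 Å in eight of ten of the card's reactions, 2.19 Å by the card's estimate and 2.13 Å in the calculation; O4-C1 measures 2.22 Å to 2.42 Å in eight of ten of the card's reactions, 2.31 Å by the card's estimate and 2.37 Å in the calculation. By how far its bonds have changed, this is an early transition state.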